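`CC[C:4](C)=[N+:8]=[N-:9].c1cc(C[C:5]#[CH:2])co1`

The ring in which the bonds change has five atoms at the transition state: C4, N8 and N9 of `CC[C:4](C)=[N+:8]=[N-:9]`, with C5 and C2 of `c1cc(C[C:5]#[CH:2])co1`. The reaction as drawn is `CC[C:4](C)=[N+:8]=[N-:9].c1cc(C[C:5]#[CH:2])co1>>CC[C@@:4]1(C)[N:8]=[N:9][CH:2]=[C:5]1Cc1ccoc1`. Two bonds form, C4-C5 and N9-C2. The product is a ring of five atoms with a double bond between N8 and N9 and another between C2 and C5, and C4 now carries its ethyl and methyl groups as a saturated carbon.

In this member a 3-furyl group stands on the methylene carbon attached to C5. The second member has a trifluoromethoxy group on that same carbon, in `[CH:2]#[C:5]COC(F)(F)F`, and meets the same partner, `CCC(C)=[N+]=[N-]`. The varied group sits outside the ring of reacting atoms, one carbon away from C5. What does this one exchange do to the barrier? Does the balance between the two new bonds alter at the transition state, and do the charges on the reacting carbons differ between the members? Where does each reaction end?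

The level is ωB97M-V/def2-TZVP//B3LYP-D3(BJ)/def2-SVP in the gas phase, the energies are given in electronic energy and a barrier is counted from the separated molecules, unless something else is named. Across this pair, from the trifluoromethoxy member to the 3-furyl member the barrier in electronic energy above the separated molecules at ωB97M-V/def2-TZVP//B3LYP-D3(BJ)/def2-SVP in the gas phase goes up by 2.1 kcal/mol, from 9.6 kcal/mol to 11.7 kcal/mol.

Each transition state can now be examined in turn. By bond order is meant the Wiberg bond order in the IAO basis, by charge the IAO charge, at B3LYP-D3(BJ)/def2-SVP. C5 carries the varied side chain, and the bond to ask about at the start is C4-C5, with N9-C2 as its partner. The calculation finds that C4-C5 and N9-C2 are about equally far along at the transition state of the trifluoromethoxy member. Setting the members side by side, the two members are about the same in the share of its change in bond order that C4-C5 has made, the share of its change in bond order that N9-C2 has made, the charge on C4 and the charge on N9, all at the transition state. Along the reaction path, the transition state is early in both members.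

The two carbons of the former triple bond remain. The transition states carry -0.08 e on C5 at the transition state of the 3-furyl member and -0.10 e on C5 at the transition state of the trifluoromethoxy member. At the terminal carbon, the charge on C2 at the transition state of the 3-furyl member, -0.25 e, is more negative than that at the transition state of the trifluoromethoxy member, -0.22 e.

At the end of the step, in the ring products, the reaction energy in electronic energy between the separate, relaxed molecules of the two sides at ωB97M-V/def2-TZVP//B3LYP-D3(BJ)/def2-SVP in the gas phase for the trifluoromethoxy member, -62.9 kcal/mol, and that for the 3-furyl member, -62.0 kcal/mol, are about the same. One further comparison closes the case: the barrier in electronic energy above the separated molecules at B3LYP-D3(BJ)/def2-SVP in the gas phase for the 3-furyl member, 8.2 kcal/mol, is higher than that for the trifluoromethoxy member, 6.2 kcal/mol.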